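`CC(=O)[C:6]#[N+:7][O-:1].CO[C@H](C)[CH:9]=[O:2]`

The ring in which the bonds change has five atoms, C6, N7, O1, C9 and O2, and each carries its label in the reaction as drawn: `CC(=O)[C:6]#[N+:7][O-:1].CO[C@H](C)[CH:9]=[O:2]>>CO[C@H](C)[C@H:9]1[O:1][N:7]=[C:6](C(C)=O)[O:2]1`. C6 bears the acetyl group, and C9 is the aldehyde carbon, joined to the carbon that bears the methoxy group. Two bonds form, C6-O2 and O1-C9. O2-C9 drops to a single bond. C6-N7 is drawn triple on the left and double on the right. In the drawn product, C9 bears both O1 and O2, and C6 bears O2, N7 and the acetyl group.

As drawn, from left to right, this step is a 1,3-dipolar cycloaddition of a nitrile oxide to a carbonyl group.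

How high is the saddle point of this step above the two separated molecules? Energies are given in electronic energy at ωB97M-V/def2-TZVP//B3LYP-D3(BJ)/def2-SVP in the gas phase, unless something else is named, and a barrier is counted from the separated molecules. The calculation finds a barrier of 11.8 kcal/mol in electronic energy above the separated molecules at ωB97M-V/def2-TZVP//B3LYP-D3(BJ)/def2-SVP in the gas phase.

Is that the only figure for the same saddle point, or does it depend on the kind of energy? The bare electronic energy leaves out the vibrations, and zero-point energy is the first term to bring in. The saddle point then carries a barrier of 13.2 kcal/mol in electronic energy with zero-point energy above the separated molecules at ωB97M-V/def2-TZVP//B3LYP-D3(BJ)/def2-SVP in the gas phase.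

What does the enthalpy say? The enthalpy of activation is the enthalpy of the saddle point minus the enthalpy of the separated molecules. For this step it comes out as a barrier of 12.4 kcal/mol in enthalpy above the separated molecules at ωB97M-V/def2-TZVP//B3LYP-D3(BJ)/def2-SVP in the gas phase.

And the free energy? The harmonic treatment yields a barrier of 26.5 kcal/mol in free energy (harmonic, 1 atm) above the separated molecules at ωB97M-V/def2-TZVP//B3LYP-D3(BJ)/def2-SVP in the gas phase. Treating the low modes differently yields a barrier of 27.1 kcal/mol in free energy (low modes after Grimme, 1 atm) above the separated molecules at ωB97M-V/def2-TZVP//B3LYP-D3(BJ)/def2-SVP in the gas phase.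

What remains is the standard state. With harmonic modes, the saddle point now stands at a barrier of 24.6 kcal/mol in free energy (harmonic, 1 M) above the separated molecules at ωB97M-V/def2-TZVP//B3LYP-D3(BJ)/def2-SVP in the gas phase. With the other treatment of the low modes, it stands at a barrier of 25.2 kcal/mol in free energy (low modes after Grimme, 1 M) above the separated molecules at ωB97M-V/def2-TZVP//B3LYP-D3(BJ)/def2-SVP in the gas phase.

Does the number also depend on the level of theory when the structures stay as they are? Keeping the structures of the saddle point and of the minima on both sides as B3LYP-D3(BJ)/def2-SVP gave them, the barrier in electronic energy above the separated molecules in the gas phase is 8.6 kcal/mol at B3LYP-D3(BJ)/def2-SVP, 6.9 kcal/mol at B3LYP-D3(BJ)/6-31G(d), 12.3 kcal/mol at PBE0-D3(BJ)/def2-TZVP and 11.8 kcal/mol at ωB97M-V/def2-TZVP. Seen from the level of the geometry, going from B3LYP-D3(BJ)/def2-SVP to B3LYP-D3(BJ)/6-31G(d)//B3LYP-D3(BJ)/def2-SVP, in electronic energy in the gas phase, lowers the barrier, counted from the separated molecules, by 1.7 kcal/mol. From that same starting point, going from B3LYP-D3(BJ)/def2-SVP to PBE0-D3(BJ)/def2-TZVP//B3LYP-D3(BJ)/def2-SVP, in electronic energy in the gas phase, raises the barrier, counted from the separated molecules, by 3.7 kcal/mol.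

Where does the step lead?

The path ends with a reaction energy in electronic energy between the minima at the two ends of the path at B3LYP-D3(BJ)/def2-SVP in the gas phase that comes to -23.5 kcal/mol.

It also ends with a reaction energy in electronic energy between the minima at the two ends of the path at ωB97M-V/def2-TZVP//B3LYP-D3(BJ)/def2-SVP in the gas phase that comes to -32.1 kcal/mol.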